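Start with what the drawing shows. The reactant `[H]/N=[C:2](/N)[O:3]/[C:4](N)=[CH:5]\N` has an oxygen, O3, bridging two carbons. On one side sits C2, which carries an imine nitrogen and an amino group. On the other side sits C4, which carries its own amino group and is doubly bonded to C5, a carbon holding one hydrogen and a further amino group. In the product `[H]/N=[C:2](/N)[C@@H:5](N)[C:4](N)=[O:3]` the carbon C2 has moved across. The bond C2-C5 forms and the bond C2-O3 breaks. As drawn, C4-O3 rises to a double bond and C4-C5 drops to a single bond, so an amide end appears where the vinyl ether end was. The four atoms C2, O3, C4 and C5 make up the ring of the transition state.

What would one expect from these structures alone? The forecaster reasoned that C5 would act as a nucleophilic carbon and that C2 would accept a fourth bond. It reasoned that C5 would therefore push into C2 with the link to oxygen still largely in place. The oxygen was expected to leave only afterwards, so the forecaster pictured a path in two stages over a single saddle point. On the height of the climb, the forecaster argued that a four-membered transition state should be costly. It thought that the amino groups would relieve part of that cost and that a strongly exothermic reaction would pull the barrier down. The forecaster judged that this same driving force would keep the transition state from being late, and it expected a central one.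

Now to the path itself, with two conventions to fix. For the energies, barriers are counted from the minimum at the reactant end of the path; unless something else is named they are given in electronic energy, in the gas phase, at B3LYP-D3(BJ)/def2-SVP. For the bonds, bond orders are Wiberg bond orders in the IAO basis.

The thing to look at near the start is where C2 stands between its old partner and its new one: 1% into the stretch of the path in which the bonds change, the electronic energy at B3LYP-D3(BJ)/def2-SVP in the gas phase stands at 18.0 kcal/mol above the minimum at the reactant end of the path; C2-C5 is 2.75 Å long (bond order 0.01), C2-O3 is 1.48 Å long (0.85). Where does the top of the climb come? The calculation gives a barrier of 49.9 kcal/mol in electronic energy above the minimum at the reactant end of the path at B3LYP-D3(BJ)/def2-SVP in the gas phase. Single points on the same geometries give a barrier of 54.6 kcal/mol in electronic energy above the minimum at the reactant end of the path at ωB97M-V/def2-TZVP//B3LYP-D3(BJ)/def2-SVP in the gas phase. On the height: the blind forecast of 32.0 kcal/mol for the barrier in electronic energy above the minimum at the reactant end of the path at B3LYP-D3(BJ)/def2-SVP in the gas phase came out 17.9 kcal/mol too low.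

As for the place of the saddle point, the transition state comes at 33% of the stretch of the path in which the bonds change. On that position: the blind forecast that the transition state would be central holds: judged by how far the bond changes have come, the transition state is central.

Beyond the top, the question is what holds C2 once the oxygen has let go, and how much of the new carbon-carbon link is there. The calculation answers with a point on the product side: 75% into the stretch of the path in which the bonds change, the electronic energy at B3LYP-D3(BJ)/def2-SVP in the gas phase stands at 15.5 kcal/mol above the minimum at the reactant end of the path; C2-C5 is 2.03 Å long (bond order 0.56), C2-O3 is 2.53 Å long (0.04).

That leaves the sequence of the two bonds at C2. For the breaking bond, C2-O3 is half changed at 22% of the stretch of the path in which the bonds change, and for the forming bond, C2-C5 is half changed at 68% of that stretch. On the sequence: the blind forecast that C2-C5 would change before C2-O3 along the path does not hold: along the path C2-O3 changes before C2-C5. On the shape of the path: the forecast that the path would run in two stages does not hold: the path runs in one stage.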